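`CC(C)Cc1ccc[c:8]([N+:3]#[C-:5])c1`

Look at the reactant as drawn. The ring is a benzene ring, and the reacting carbon C8 is one of its atoms. On C8 sits N3, which carries a positive formal charge and a triple bond to C5, and C5 carries the negative formal charge. What stands next to C8? Two ring carbons that bear hydrogen, and the isobutyl group is attached meta to C8.

Here is the step: `CC(C)Cc1ccc[c:8]([N+:3]#[C-:5])c1>>CC(C)Cc1ccc[c:8]([C:5]#[N:3])c1`. As drawn, from left to right, this step is a rearrangement of an isocyanide to a nitrile. Which bonds change? You can read that off the two sides: C8-N3 breaks and C8-C5 forms, while N3 and C5 stay joined by a triple bond.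

The saddle point and the minima on both sides were optimised at B3LYP-D3(BJ)/def2-SVP, and every other level you meet here is a single point on those geometries. So what is open? How high is the barrier at each level, and how far does the number differ from one level to another?

Energies are given in electronic energy at B3LYP-D3(BJ)/def2-SVP in the gas phase, unless something else is named, and a barrier is counted from the reactant at its lowest located minimum. How high is the climb from the isocyanide to the nitrile? The calculation arrives at a barrier in electronic energy above the reactant at its lowest located minimum at B3LYP-D3(BJ)/def2-SVP in the gas phase that comes to 42.1 kcal/mol. Now the single points. One of them gives you a barrier in electronic energy above the reactant at its lowest located minimum at PBE0-D3(BJ)/def2-SVP//B3LYP-D3(BJ)/def2-SVP in the gas phase that comes to 41.2 kcal/mol. A second comes out with a barrier in electronic energy above the reactant at its lowest located minimum at B3LYP-D3(BJ)/6-31G(d)//B3LYP-D3(BJ)/def2-SVP in the gas phase that comes to 38.9 kcal/mol. Next stands a barrier in electronic energy above the reactant at its lowest located minimum at M06-2X/6-31G(d)//B3LYP-D3(BJ)/def2-SVP in the gas phase that comes to 38.4 kcal/mol. The series closes with a barrier in electronic energy above the reactant at its lowest located minimum at ωB97X-D/6-311+G(d,p)//B3LYP-D3(BJ)/def2-SVP in the gas phase that comes to 38.3 kcal/mol.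

What energy separates the isocyanide from the nitrile? The optimised pair has a reaction energy of -19.3 kcal/mol in electronic energy between the separate, relaxed molecules of the two sides at B3LYP-D3(BJ)/def2-SVP in the gas phase. Single points on that pair bring a reaction energy of -19.8 kcal/mol in electronic energy between the separate, relaxed molecules of the two sides at PBE0-D3(BJ)/def2-SVP//B3LYP-D3(BJ)/def2-SVP in the gas phase and a reaction energy of -21.4 kcal/mol in electronic energy between the separate, relaxed molecules of the two sides at B3LYP-D3(BJ)/6-31G(d)//B3LYP-D3(BJ)/def2-SVP in the gas phase. The remaining two bring a reaction energy of -19.7 kcal/mol in electronic energy between the separate, relaxed molecules of the two sides at M06-2X/6-31G(d)//B3LYP-D3(BJ)/def2-SVP in the gas phase and a reaction energy of -21.0 kcal/mol in electronic energy between the separate, relaxed molecules of the two sides at ωB97X-D/6-311+G(d,p)//B3LYP-D3(BJ)/def2-SVP in the gas phase.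

Now set each single point against the level that found the geometry, in the order you have just heard. How far apart are the barriers? For your first comparison, going from B3LYP-D3(BJ)/def2-SVP to PBE0-D3(BJ)/def2-SVP//B3LYP-D3(BJ)/def2-SVP, in electronic energy in the gas phase, moves the barrier, counted from the reactant at its lowest located minimum, by 0.9 kcal/mol, which counts as about the same. For the second, going from B3LYP-D3(BJ)/def2-SVP to B3LYP-D3(BJ)/6-31G(d)//B3LYP-D3(BJ)/def2-SVP, in electronic energy in the gas phase, lowers the barrier, counted from the reactant at its lowest located minimum, by 3.2 kcal/mol. Turn to the third, and going from B3LYP-D3(BJ)/def2-SVP to M06-2X/6-31G(d)//B3LYP-D3(BJ)/def2-SVP, in electronic energy in the gas phase, lowers the barrier, counted from the reactant at its lowest located minimum, by 3.7 kcal/mol. Finally, going from B3LYP-D3(BJ)/def2-SVP to ωB97X-D/6-311+G(d,p)//B3LYP-D3(BJ)/def2-SVP, in electronic energy in the gas phase, lowers the barrier, counted from the reactant at its lowest located minimum, by 3.8 kcal/mol.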